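The bonds that have to be made and broken can be read off the drawn reaction, `[CH2:6]=[O+:8][O-:2].CC(=O)/[CH:3]=[CH:4]/N(C)C>>CC(=O)[C@H:3]1[O:2][O:8][CH2:6][C@@H:4]1N(C)C`: C6-C4 forms, O2-C3 forms, C6-O8 drops to a single bond and C4-C3 drops to a single bond. Nothing in the drawing breaks outright, and every pair of atoms bonded on the left stays bonded on the right.

The left partner, `[CH2:6]=[O+:8][O-:2]`, is a carbonyl oxide, a chain of three heavy atoms: the methylene carbon C6, the central oxygen O8 with a formal positive charge, and the end oxygen O2 with a formal negative charge. The right partner, `CC(=O)/[CH:3]=[CH:4]/N(C)C`, is an enaminone. An acetyl group stands on C3, a dimethylamino group stands on C4, and the two groups are drawn trans across the double bond.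

Which end of the chain goes to which alkene carbon? The labels settle it. O2 ends up on C3, the carbon with the acetyl group, and C6 ends up on C4, the carbon with the nitrogen. Four atoms take a new partner, namely C6, C4, O2 and C3, while O8 takes no new bond. Both ends of the chain are now tied to the alkene carbons, so a ring closes.

The product, `CC(=O)[C@H:3]1[O:2][O:8][CH2:6][C@@H:4]1N(C)C`, has a five-membered ring of C3, O2, O8, C6 and C4: three carbons and two oxygens, with the two oxygens joined to each other. The formal charges of the left partner are gone. The acetyl and dimethylamino groups stay outside the ring, on C3 and C4, and both of these carbons are stereocentres as drawn. C6 keeps its two hydrogens. The transition state of this step is exo, with the acetyl carbonyl group s-cis to the reacting C4-C3 double bond.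

Each number in a solvent rests on single points at the gas-phase geometries, in electronic energy at B3LYP-D3(BJ)/def2-SVP, and is set against the gas phase; the barrier is counted from the complex of the two partners; up to 0.5 kcal/mol counts as about the same. For the step as drawn the calculation finds a barrier of 7.3 kcal/mol in the gas phase. In acetonitrile the conductor-like model raises the barrier by 2.2 kcal/mol and SMD raises it by 1.4 kcal/mol. In toluene the conductor-like model raises the barrier by 1.1 kcal/mol and SMD raises it by 0.6 kcal/mol. Acetonitrile leaves the barrier 1.1 kcal/mol above where toluene leaves it, both in the conductor-like model. The charges are IAO charges. The labelled atoms are C6, O8 and O2 of the carbonyl oxide and C3 and C4 of the enaminone, where C6-C4 forms, O2-C3 forms, C6-O8 drops to a single bond and C4-C3 drops to a single bond. Signs aside, the labelled atoms bear 0.16 e less charge at the transition state than at the reactant end of the path. Of every 100 steps computed alike whose labelled atoms bear over 0.10 e less charge, signs aside, at the transition state, acetonitrile in the conductor-like model lowers the barrier in 31, leaves it about the same in 37 and raises it in 32: this step is one of the 32 with the higher barrier; in SMD acetonitrile raises this step's barrier.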